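I start from the drawing: `C[C:4]#[N+:2][S-:9].C/[CH:1]=[N:8]/c1ccccc1>>C[C:4]1=[N:2][S:9][N:8](c2ccccc2)[C@@H:1]1C`. Partner A is `C[C:4]#[N+:2][S-:9]`, which bears N2, C4 and S9, and partner B is `C/[CH:1]=[N:8]/c1ccccc1`, which bears C1 and N8. I read the left side now. A methyl group sits on C4, N2 stands in the middle of the chain, and S9 is the terminal atom, with nothing attached beyond N2. Then the right side. C1 carries a methyl group and one hydrogen, and N8 carries the phenyl ring. The step drawn here, read from left to right, is a 1,3-dipolar cycloaddition of a nitrile sulfide to an imine. This way round is computed here as a rival to the other one; whether partners of these two kinds take it in an experiment is not said here.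

Next I list the bond changes. C4-C1 forms and S9-N8 forms, so a ring closes. Two bonds form. The product holds a five-membered ring. C1-N8 drops to a single bond, and C4-N2 drops to a double bond. That is the inventory, and I move on.

Three questions are open. Does an intermediate stand between the partners and the ring? Which of the two new bonds has come further at the saddle point? Which partner gives electrons?

I take the path. The path runs in one stage. So I need just one saddle point, and I go straight to it. The optimised structure has C4-C1 at 2.04 Å and S9-N8 at 2.70 Å at the transition state. For comparison, the finished ring has C4-C1 measuring 1.54 Å at the product end of the path and S9-N8 measuring 1.77 Å.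

Lengths alone give me no scale of progress, so I turn to bond orders: the bond orders are of Wiberg's kind, in the IAO basis and the charges are IAO charges, at B3LYP-D3(BJ)/def2-SVP. The new bonds stand at a bond order of 0.40 for C4-C1 at the transition state and a bond order of 0.24 for S9-N8. C4-C1 has covered 42% of the way to its product bond order, and S9-N8 has covered 26% of the way to its product bond order. Along the path S9-N8 lags behind C4-C1. I also note a synchronicity of 0.77 at the transition state. Where on the path does the saddle point lie? The saddle point is early.

Now the electrons. Partner A has given up 0.09 e of charge at the transition state, and partner B has taken up 0.09 e of charge at the transition state. I look at the terminal atom of partner A: a charge of -0.15 e on S9 at the reactant end of the path, then a charge of 0.11 e on S9 at the transition state. The frontier orbitals come next. The gap from the HOMO of partner A to the LUMO of partner B at B3LYP-D3(BJ)/def2-SVP, 4.8 eV, is smaller than the gap from the HOMO of partner B to the LUMO of partner A at B3LYP-D3(BJ)/def2-SVP, 6.0 eV.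

That leaves the energies. How high is the climb? Barriers are counted from the separated molecules; unless something else is named they are given in electronic energy, in the gas phase, at ωB97M-V/def2-TZVP//B3LYP-D3(BJ)/def2-SVP. The calculation gives a 17.8 kcal/mol barrier in electronic energy above the separated molecules at ωB97M-V/def2-TZVP//B3LYP-D3(BJ)/def2-SVP in the gas phase.

What does it cost to bend each partner into shape? The electronic distortion energy of partner A at B3LYP-D3(BJ)/def2-SVP in the gas phase, 19.3 kcal/mol, is larger than that of partner B, 9.3 kcal/mol. Against that cost stands an electronic interaction energy of -17.7 kcal/mol between the two distorted partners at the transition state at B3LYP-D3(BJ)/def2-SVP in the gas phase.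

One question remains: where does the step end? The ring closes with a -32.8 kcal/mol reaction energy in electronic energy between the separate, relaxed molecules of the two sides at ωB97M-V/def2-TZVP//B3LYP-D3(BJ)/def2-SVP in the gas phase.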